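Take the drawing first: `C1C[C@H](n2nnc(C[N:8](C)CCC(C)C)c2)[C@H](CC1)OC(=O)c1ccccc1.C[CH2:2][Br:6]>>CC(C)CC[N@@+:8](C)(Cc1cn([C@H]2CCCC[C@@H]2OC(=O)c2ccccc2)nn1)[CH2:2]C.[Br-:6]`. In the substrate N8 carries a methyl group, a branched five-carbon chain and a methylene that links it to the triazole ring. The triazole has five ring atoms, three of them nitrogen. One of those nitrogens bears a six-membered carbon ring, and the neighbouring carbon of that ring carries a benzoate ester. In the bromoethane C2 carries a methyl group, two hydrogens and Br6. Two bonds change: N8-C2 forms and C2-Br6 breaks. In the product N8 has four carbon groups and a formal positive charge, and Br6 stands apart as bromide. What happens here is a substitution of halide by a tertiary amine.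

How high is the barrier for a step like this one? And which number earns that name, when the kind of energy and the zero can both change?

Values are gas-phase electronic energy, counted from the isolated molecules, unless noted. The origin of both energies and geometries is a neural network potential named OrbMol v2. On that footing the saddle point stands at a 21.2 kcal/mol barrier, in electronic energy, above the separated molecules. The barrier rests on a single initial conformer.

What happens when the energy is no longer the bare electronic one? Treating low modes after Grimme gives each vibration an entropy between that of a harmonic oscillator and that of a free rotor, nearer the rotor the softer the vibration, while zero-point energy and enthalpy stay harmonic. With that treatment the calculation yields a 35.9 kcal/mol barrier, in free energy (Grimme's treatment of low modes, 298 K, 1 atm), above the isolated molecules. Put as a shift, in free energy, the barrier counted from the separate molecules is 14.7 kcal/mol above its value in electronic energy.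

From where is the barrier counted? Two partners allow a second zero. Back in electronic energy, that zero gives a 29.9 kcal/mol barrier, in electronic energy, above the complex of both partners. From the complex of the two partners the electronic barrier is 8.7 kcal/mol higher than from the separated molecules. In free energy the same saddle point comes out at a 30.6 kcal/mol barrier, in free energy, above the two partners' complex. The potential was trained to match ωB97M-V/def2-TZVPD.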